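`CC[C:8]#[N+:5][N-:9]C.Cl[C:4]#[CH:3]`

Which bonds change in this step, and how is its barrier to be read?

The ring of atoms in which the bonds change has five members at the saddle point, namely C8, N5, N9, C4 and C3, and the reaction as drawn shows where each of them comes from: `CC[C:8]#[N+:5][N-:9]C.Cl[C:4]#[CH:3]>>CC[c:8]1[n:5][n:9](C)[c:4](Cl)[cH:3]1`.

As drawn, from left to right, this step is a 1,3-dipolar cycloaddition of a nitrile imine to an alkyne.

Start with the three-atom chain C8, N5, N9 in `CC[C:8]#[N+:5][N-:9]C`. C8 bears an ethyl group and is joined to N5 by a triple bond. N5 carries the positive formal charge and has no substituent of its own. N9 carries the negative formal charge and bears a methyl group. The partner is `Cl[C:4]#[CH:3]`, an alkyne of two carbons: C4 bears the chlorine, C3 bears the hydrogen, and a triple bond joins them.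

Two bonds form, and none breaks. C8-C3 forms between the ethyl-bearing end of the chain and the hydrogen-bearing carbon of the alkyne. N9-C4 forms between the methyl-bearing nitrogen and the chlorine-bearing carbon of the alkyne. No atom leaves either molecule, and N5 stays joined to N9. Written with localised bonds, the product has two double bonds in its ring: C8-N5 drops to a double bond, and C3-C4 drops to a double bond.

What is new in `CC[c:8]1[n:5][n:9](C)[c:4](Cl)[cH:3]1` is a pyrazole ring with no formal charge on any atom. It carries the ethyl group on C8, the methyl group on N9, the chlorine on C4 and the hydrogen on C3, while N5 bears nothing outside the ring.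

In this class two molecules meet at the saddle point; level, geometries and harmonic frequencies: B3LYP-D3(BJ)/def2-SVP, gas phase; both barriers count from the separated molecules.

The energy that vibrations keep at absolute zero, the zero-point energy, differs between starting point and saddle point: that difference is added.

In electronic energy 3.8 kcal/mol, with zero-point energy 4.4 kcal/mol: this reaction's correction comes to +0.6 kcal/mol.

Four in five of 108 counted reactions of the class show a correction from +0.5 kcal/mol to +1.1 kcal/mol, median +0.8 kcal/mol.

Adding 0.8 kcal/mol to the electronic barrier of each of these reactions gave the one with zero-point energy to within 0.3 kcal/mol in at least four cases in five: the margin to keep.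

This reaction's own sum, 4.6 kcal/mol, misses the computed 4.4 kcal/mol by 0.2 kcal/mol: inside the margin.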